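Where between its two ends does this step have its saddle point, and what does reaching it cost? The drawing comes first: `CCCC[C:5]#[CH:2].C1CO[BH:7]O1>>CCCC[C:5](=[CH2:2])[B:7]1OCCO1`. The step drawn here, read from left to right, is a hydroboration of an alkyne by a free monomeric borane, boron and hydrogen adding to one side over four centres. Partner A is `[CH:2]#[C:5]CCCC`, which bears C2 and C5, and partner B is `[BH:7]1OCCO1`, which bears H7 and B7.

Start with what the structures themselves show. Partner A ends in a triple bond between C5 and C2; C5 carries a butyl chain and C2 carries one hydrogen. Partner B is a five-membered ring of one boron, two oxygens and two carbons, and its boron also carries a hydrogen. Two bonds form, C5-B7 and C2-H7, and B7-H7 breaks. C5-C2 is triple on the left of the drawing and double on the right. The chain stands on C5, the carbon that takes the boron, while C2 ends up with two hydrogens.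

A drawing of the two ends leaves the route open. Does anything stop on the way, some intermediate with boron on carbon and H7 still looking for its place? The path runs in one stage.

So there is one saddle point to examine, and the calculation locates it with a single imaginary frequency of 668i cm-1. Which motion dominates that mode? C2-H7 makes up 81% of the stretching of the three forming and breaking bonds in the imaginary mode. What do the three bonds measure there? The optimised structure has C5-B7 at 1.74 Å and C2-H7 at 1.65 Å and B7-H7 at 1.28 Å at the transition state. For comparison, the path starts from B7-H7 measuring 1.20 Å at the reactant end of the path and finishes with C5-B7 measuring 1.56 Å at the product end of the path and C2-H7 measuring 1.09 Å.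

Can lengths of three different bonds be set side by side, though? A common scale is needed, and here it is bond order: charges are IAO charges and bond orders are Wiberg bond orders in the IAO basis, at B3LYP-D3(BJ)/def2-SVP. C5-B7 stands at 54% of its change in bond order at the transition state, while C2-H7 stands at 20% of its change in bond order. At the transition state, C2-H7 is less advanced than C5-B7: the bond order of C2-H7 at the transition state, 0.19, is smaller than that of C5-B7, 0.54. For the breaking bond, B7-H7 stands at 34% of its change in bond order at the transition state. That leaves the opening question of position: the three forming and breaking bonds have made 36% of their change in bond order on average, and the saddle point is early.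

Which partner gives electrons on the way there? The frontier orbitals offer two pairings, and the gap from the HOMO of partner B to the LUMO of partner A at B3LYP-D3(BJ)/def2-SVP, 8.8 eV, is larger than the gap from the HOMO of partner A to the LUMO of partner B at B3LYP-D3(BJ)/def2-SVP, 8.1 eV. The charges then settle the direction: partner A has given up 0.21 e of charge at the transition state, and partner B has taken up 0.21 e of charge at the transition state.

Now the cost, and a sceptic has to ask how much the answer depends on the method. Energies are given in electronic energy at ωB97M-V/def2-TZVP//B3LYP-D3(BJ)/def2-SVP in the gas phase and a barrier is counted from the complex of the two partners, unless something else is named. In the calculation, the barrier in electronic energy above the complex of the two partners in the gas phase, always with the saddle point and the minima on both sides as optimised at B3LYP-D3(BJ)/def2-SVP, comes to 37.7 kcal/mol at B3LYP-D3(BJ)/def2-SVP, 40.4 kcal/mol at B3LYP/6-31G(d), 39.9 kcal/mol at M06-2X/def2-TZVP, 39.3 kcal/mol at ωB97X-D/6-311+G(d,p) and 38.9 kcal/mol at ωB97M-V/def2-TZVP. Does a continuum around the molecules move the figure? At B3LYP-D3(BJ)/def2-SVP, in electronic energy, the SMD (solvation model based on density) continuum model of toluene in place of the gas phase lowers the barrier, counted from the complex of the two partners, by 1.1 kcal/mol. And where does the step end? Its last point lies at a reaction energy of -40.8 kcal/mol in electronic energy between the minima at the two ends of the path at ωB97M-V/def2-TZVP//B3LYP-D3(BJ)/def2-SVP in the gas phase.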